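Consider the reaction `C/[C:6](=[CH:2]/O)[NH:9]O.[NH:7]=[CH2:5]>>C/[C:6]([CH:2](O)[CH2:5][NH2:7])=[N:9]\O` at B3LYP/def2-SVP//B3LYP-D3(BJ)/def2-SVP in the gas phase. What is the barrier in electronic energy, counted from the complex of the two partners? How long is each forming or breaking bond at the transition state?

The drawn structures fix the bookkeeping. The carbon atom C2 of `C/[C:6](=[CH:2]/O)[NH:9]O` carries a hydroxyl group and is doubly bonded to C6, which bears the nitrogen N9 with its hydrogen H9. In `[CH2:5]=[NH:7]` the methylene carbon C5 is doubly bonded to N7. C2-C5 forms, N7-H9 forms, and N9-H9 breaks. C2-C6 drops to a single bond, C6-N9 rises to a double bond, and C5-N7 drops to a single bond. The six reacting atoms close a ring at the transition state.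

Does everything happen in a single pass? At this level, the path runs in one stage, and this is a central transition state. Where does the hydrogen sit between its two nitrogen atoms? N7-H9 at the transition state, 1.29 Å, and N9-H9, 1.30 Å, are about the same. How does the carbon-carbon bond compare with the hydrogen transfer? The calculation gives that the Wiberg bond order (IAO basis) of C2-C5 at the transition state, 0.26, is smaller than that of N7-H9, 0.46. Which motion carries the system over the saddle point? The calculation gives a single imaginary frequency of 1358i cm-1; N9-H9 makes up 51% of the motion in the imaginary mode, and C2-C5 makes up 0% of the motion in the imaginary mode.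

To sum up, the barrier is 18.1 kcal/mol in electronic energy, counted from the complex, at B3LYP/def2-SVP in the gas phase. At the saddle point C2-C5 is 2.37 Å, N7-H9 is 1.29 Å and N9-H9 is 1.30 Å.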